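Which bonds have to be made and broken in `C=CC[C@@H]1C[C@@H:8]2[C:3](C(=O)OC)=[CH:4][C@H:9]1[C:2](=O)[O:5]2>>C=CC[C@@H]1C[CH:8]=[C:3](C(=O)OC)[CH:4]=[CH:9]1.O=[C:2]=[O:5]`, and what stands at the reacting atoms? As drawn, from left to right, this step is a retro-Diels-Alder loss of carbon dioxide from the bicyclic adduct of a 2-pyrone and an alkene. Two bonds break: C9-C2 and C8-O5. No pair of atoms that stands apart on the left is joined on the right. C3-C8 rises to a double bond, C9-C4 rises to a double bond, and O5-C2 rises to a double bond, while C4-C3 drops to a single bond.

The left side holds one molecule, a bicyclic lactone with eight ring atoms. Its two bridgehead carbons are joined by three bridges of two atoms each: a lactone bridge, an alkene bridge and a saturated carbon bridge. O5 is the ring oxygen of the lactone, and C2 is its carbonyl carbon, which also bears a doubly bonded oxygen. The methyl ester group stands on C3, and C4 carries one hydrogen. C8 and C9 each carry one hydrogen; they are stereocentres as drawn on the left and alkene carbons on the right. An allyl group stands on an unlabelled ring carbon.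

The right side holds two molecules. One is a cyclohexadiene, a carbocycle of six ring atoms that bears the methyl ester and allyl groups. C8 and C9 are the two ends of its diene unit, and C3 and C4 are the two inner carbons. The other molecule is carbon dioxide, made up of C2, O5 and the carbonyl oxygen of the lactone.

The class is one in which one molecule becomes two; a single level serves throughout, B3LYP-D3(BJ)/def2-SVP in the gas phase, for geometries and harmonic frequencies too; both reaction energies are differences between the separate, relaxed molecules of the two sides, product side less reactant side; 298.15 K, every species an ideal gas at 1 atm. In electronic energy the reaction energy is -2.2 kcal/mol, in free energy -17.2 kcal/mol: this step's correction comes to -15.0 kcal/mol. One molecule ends as two, so vibration has turned into free motion: the entropy term alone comes to -12.5 kcal/mol; zero-point energy and thermal enthalpy make up the other -2.5 kcal/mol of the correction. Whatever the class, over 8,144 computed steps in which one molecule becomes two, the largest with 24 non-hydrogen atoms, the correction has a median of -15.1 kcal/mol, and four in five lie between -17.1 kcal/mol and -13.3 kcal/mol; for a similar step of a class not counted here: take 15.1 kcal/mol off its electronic reaction energy; margin 2.0 kcal/mol. The margin is too narrow for some kinds of splitting, though, which take off about 18 kcal/mol. For the 384 steps counted in this class alone the correction has a median of -15.2 kcal/mol and spans -15.6 kcal/mol to -14.8 kcal/mol in four cases of five; the step told here stands inside that range. The class's rule gives a further step's reaction energy in free energy as its electronic reaction energy less 15.2 kcal/mol, give or take 0.4 kcal/mol, that range's farthest reach from its median; the margins told here describe the correction's spread, not the reaction energy's accuracy. For this step the count of molecules alone leads to -17.3 kcal/mol, the calculation to -17.2 kcal/mol: a gap of 0.1 kcal/mol, inside the count's margin of 2.0 kcal/mol. By the class's median, -2.2 kcal/mol less 15.2 kcal/mol, the estimate for this step is -17.4 kcal/mol: a gap of 0.2 kcal/mol to the computed -17.2 kcal/mol, inside the class's margin of 0.4 kcal/mol; the nearer estimate is the coarser one.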